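The bonds to make in `CC(=O)[CH:3]=[N+:8]=[N-:6].CCC[C:2]#[N:4]>>CCC[C:2]1=[N:4][N:6]=[N:8][C@H:3]1C(C)=O` are C3-C2 and N6-N4, and none has to be broken. The step drawn here, read from left to right, is a 1,3-dipolar cycloaddition of a diazo compound to a nitrile.

The diazo compound is `CC(=O)[CH:3]=[N+:8]=[N-:6]`. Its carbon C3 carries one hydrogen and an acetyl group, and it is doubly bonded to N8, which is in turn doubly bonded to the terminal atom N6. As drawn, N8 bears a formal positive charge and N6 a formal negative charge, so the molecule is neutral overall while holding two charged atoms. The nitrile is `CCC[C:2]#[N:4]`. Its carbon C2 carries a straight propyl chain and is triply bonded to N4, the terminal atom of the molecule.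

Each new bond joins one atom of the diazo compound to one atom of the nitrile. C3, the carbon end of the diazo unit, bonds to the nitrile carbon C2, and N6, the nitrogen end, bonds to the nitrile nitrogen N4. Carbon thus pairs with carbon and nitrogen with nitrogen. In the same step C3-N8 drops to a single bond, and C2-N4, triple in the nitrile, drops to a double bond. N8-N6 is drawn as a double bond on both sides of the arrow.

The product `CCC[C:2]1=[N:4][N:6]=[N:8][C@H:3]1C(C)=O` holds a new five-membered ring with three nitrogen atoms in a row. Three of the ring atoms, C3, N8 and N6, come from the diazo compound, and two, C2 and N4, from the nitrile. C3 is a stereocentre bearing hydrogen and the acetyl group, C2 bears the propyl chain, and no formal charge remains.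

The geometries come from B3LYP-D3(BJ)/def2-SVP; the barriers, electronic energies in the gas phase, count from the separated molecules. This step's barrier is 21.5 kcal/mol at B3LYP-D3(BJ)/def2-SVP and 25.6 kcal/mol at B3LYP-D3(BJ)/def2-TZVP: it moves by +4.1 kcal/mol. Its class, 47 steps computed alike, has a median of +3.2 kcal/mol for that change, with eight of ten from +2.3 kcal/mol to +7.0 kcal/mol: this step lies inside that span. Add the class's median to a barrier at B3LYP-D3(BJ)/def2-SVP: in eight of ten or more of these steps the sum lay within 3.8 kcal/mol of the barrier at B3LYP-D3(BJ)/def2-TZVP; on a next step of the class allow for as much. On this step itself 21.5 kcal/mol with the median added gives 24.7 kcal/mol, 0.9 kcal/mol from the 25.6 kcal/mol at B3LYP-D3(BJ)/def2-TZVP: within that allowance; with nothing added the two barriers lie 4.1 kcal/mol apart; this step is one of the 47 steps counted.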